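What is the barrier of this step under two kinds of calculation, where does the step stand among its class, and what allowance does a next step of the class take? As drawn, `C[C@:9]12NC[N@H+:7]1[CH-:3]2>>C[C:9]1=[CH:3][NH:7]CN1` has a methyl group on C9, one hydrogen and a formal negative charge on C3, and one hydrogen and a formal positive charge on N7. The bonds that change in this step: a carbon-nitrogen bond breaks and a carbon-carbon single bond becomes a double bond; the members of its class, steps that start from one molecule, drawn from a public data set and recomputed here, share this pattern. For the class it counts which bonds change and which of them share an atom, nothing else in the molecule; no member has more than 10 non-hydrogen atoms. The reactant `C[C@@:9]12[CH-:3][N@@H+:7]1CN2` is a neutral bicycle of two rings that share the N7-C9 bond. The three-membered ring holds C9, N7 and C3. The four-membered ring holds C9, N7, a methylene carbon and an unlabelled nitrogen that bears one hydrogen. C9 has four neighbours: the methyl carbon, the unlabelled nitrogen, N7 and C3. In the step, the N7-C9 bond breaks and C9-C3 rises to a double bond. The product `C[C:9]1=[CH:3][NH:7]CN1` has one five-membered ring in place of the two rings, and the new double bond lies in that ring. N7 and C3 now carry no formal charge, and C9 now bears three neighbours.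

Electronic energies in the gas phase, barriers from the minimum at the reactant end of the path; both levels on geometries from B3LYP-D3(BJ)/def2-SVP. This step's barrier reads 5.7 kcal/mol at B3LYP/def2-SVP and 5.8 kcal/mol at B3LYP-D3(BJ)/def2-SVP, a move by +0.1 kcal/mol. For that change the class's median is +0.2 kcal/mol over 87 steps computed alike; eight of ten lie between -0.1 kcal/mol and +0.5 kcal/mol; this step lies inside that span. A small median move, +0.2 kcal/mol: the allowance is what to mind; the barrier at B3LYP-D3(BJ)/def2-SVP of a next step computed alike is estimated by its barrier at B3LYP/def2-SVP with the class's median added, give or take 0.3 kcal/mol: eight of ten or more of the counted steps lay inside. Taken as it is, this step's barrier at B3LYP/def2-SVP misses the one at B3LYP-D3(BJ)/def2-SVP by 0.1 kcal/mol; adding the median gives 5.9 kcal/mol and leaves 0.1 kcal/mol: within the allowance. This step is itself among the 87 steps counted.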